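`N#Cc1cc[c:7]([C:1](=O)[N:6]=[N+:5]=[N-:9])cc1`

A: C7 is a ring carbon that carries C1, a carbonyl carbon, and C1 carries the azide chain N6, N5, N9. Across the ring from C7 sits the cyano group. The step as drawn is `N#Cc1cc[c:7]([C:1](=O)[N:6]=[N+:5]=[N-:9])cc1>>N#Cc1cc[c:7]([N:6]=[C:1]=O)cc1.[N:5]#[N:9]`.

B: Which bonds have to change?

A: C7-N6 forms, C7-C1 breaks and N6-N5 breaks. C1-N6 rises to a double bond and N5-N9 to a triple bond. N5 and N9 leave as the small molecule `N#N`, and the ring now carries the nitrogen N6.

B: And the name of the step?

A: The step drawn here, read from left to right, is a Curtius rearrangement.

B: Then what is open? How high is the saddle point on this path? What becomes of that height when we leave the bare electronic energy for other kinds of energy? And what happens to it when the same geometries go to other levels?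

A: We need a convention for the height. The level is ωB97M-V/def2-TZVP//B3LYP-D3(BJ)/def2-SVP in the gas phase and the energies are given in electronic energy, unless something else is named; a barrier is counted from the reactant at its lowest located minimum. For this saddle point the calculation finds a barrier in electronic energy above the reactant at its lowest located minimum at ωB97M-V/def2-TZVP//B3LYP-D3(BJ)/def2-SVP in the gas phase that comes to 31.9 kcal/mol.

B: Now add the vibrations, one term at a time. Where does zero-point energy put it?

A: That correction brings a barrier in electronic energy with zero-point energy above the reactant at its lowest located minimum at ωB97M-V/def2-TZVP//B3LYP-D3(BJ)/def2-SVP in the gas phase that comes to 28.6 kcal/mol.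

B: And enthalpy?

A: Here we have a barrier in enthalpy above the reactant at its lowest located minimum at ωB97M-V/def2-TZVP//B3LYP-D3(BJ)/def2-SVP in the gas phase that comes to 29.2 kcal/mol.

B: What comes next?

A: The harmonic treatment yields a barrier in free energy (harmonic, 1 atm) above the reactant at its lowest located minimum at ωB97M-V/def2-TZVP//B3LYP-D3(BJ)/def2-SVP in the gas phase that comes to 26.9 kcal/mol.

B: What does a standard state mean for that quantity?

A: The standard state of a free energy of a dissolved species is the reference concentration at which that species is counted. On this reference the harmonic treatment yields a barrier in free energy (harmonic, 1 M) above the reactant at its lowest located minimum at ωB97M-V/def2-TZVP//B3LYP-D3(BJ)/def2-SVP in the gas phase that comes to 26.9 kcal/mol.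

B: And the low modes?

A: Their treatment gives a barrier in free energy (low modes after Grimme, 1 atm) above the reactant at its lowest located minimum at ωB97M-V/def2-TZVP//B3LYP-D3(BJ)/def2-SVP in the gas phase that comes to 27.6 kcal/mol. Changing the standard state once more brings a barrier in free energy (low modes after Grimme, 1 M) above the reactant at its lowest located minimum at ωB97M-V/def2-TZVP//B3LYP-D3(BJ)/def2-SVP in the gas phase that comes to 27.6 kcal/mol.

B: Keep the geometries and change the level. What then?

A: With the saddle point and the minima on both sides kept as optimised at B3LYP-D3(BJ)/def2-SVP, the barrier in electronic energy above the reactant at its lowest located minimum in the gas phase comes to 41.0 kcal/mol at B3LYP-D3(BJ)/def2-SVP, 34.8 kcal/mol at M06-2X/6-311+G(d,p), 35.8 kcal/mol at ωB97X-D/6-311+G(d,p) and 31.9 kcal/mol at ωB97M-V/def2-TZVP.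

B: How do those compare with the level that produced the geometries?

A: In electronic energy in the gas phase, the change from B3LYP-D3(BJ)/def2-SVP to M06-2X/6-311+G(d,p)//B3LYP-D3(BJ)/def2-SVP lowers the barrier, counted from the reactant at its lowest located minimum, by 6.2 kcal/mol. In electronic energy in the gas phase, the change from B3LYP-D3(BJ)/def2-SVP to ωB97X-D/6-311+G(d,p)//B3LYP-D3(BJ)/def2-SVP lowers the barrier, counted from the reactant at its lowest located minimum, by 5.2 kcal/mol.

B: Where does the step lead, once `N#Cc1ccc(N=C=O)cc1` and `N#N` have formed?

A: The path ends with a -47.6 kcal/mol reaction energy in electronic energy between the minima at the two ends of the path at B3LYP-D3(BJ)/def2-SVP in the gas phase. The step has a -55.2 kcal/mol reaction energy in electronic energy between the minima at the two ends of the path at ωB97M-V/def2-TZVP//B3LYP-D3(BJ)/def2-SVP in the gas phase.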